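Let us draw the ethyl case on the board and read the groups off it: `CC[C:4]#[N+:2][CH2-:3].N#CC[CH:8]=[CH2:6]>>CC[C:4]1=[N:2][CH2:3][CH2:6][C@@H:8]1CC#N`. On the left stands a nitrile ylide, with N2 between C4 and C3. C4 carries the ethyl group, and C3 is a bare methylene end. The partner is an alkene whose C6 is a terminal methylene, while C8 carries a cyanomethyl group. Now we write the second reaction beneath the first: `[CH:4]#[N+:2][CH2-:3].N#CC[CH:8]=[CH2:6]>>N#CC[C@H:8]1[CH:4]=[N:2][CH2:3][CH2:6]1`. We see the same alkene and the same labels, with hydrogen in place of ethyl on C4. The new bonds are C4-C8 and C3-C6, N2-C4 drops from a triple to a double bond, and C8-C6 drops to a single bond. Both products are five-membered cyclic imines. So the group we have changed sits directly on an atom that gains a bond.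

What should the ethyl group do? From the structures one would expect two effects pulling against each other. The forecaster reasoned that ethyl on C4 would push electron density into the ylide and raise its highest occupied orbital. That orbital gain should trim the barrier a little. Yet the forecaster expected ethyl and cyanomethyl to be forced toward each other at C4-C8. The forecaster judged that this approach of the two groups should outweigh the orbital gain. The forecaster concluded that the hydrogen member would have the lower barrier, and that the two effects would partly cancel in the size of the gap.

The level is ωB97M-V/def2-TZVP//B3LYP-D3(BJ)/def2-SVP in the gas phase, the energies are given in electronic energy and a barrier is counted from the separated molecules, unless something else is named. On the order of the two barriers, the blind forecast that the hydrogen member would have the lower barrier does not hold: the barrier in electronic energy above the separated molecules at ωB97M-V/def2-TZVP//B3LYP-D3(BJ)/def2-SVP in the gas phase for the hydrogen member, 5.0 kcal/mol, is higher than that for the ethyl member, 3.1 kcal/mol. The blind forecast of 1.5 kcal/mol for the gap by which the hydrogen member would lie below the other, both barriers taken in electronic energy above the separated molecules at ωB97M-V/def2-TZVP//B3LYP-D3(BJ)/def2-SVP in the gas phase, came out 3.4 kcal/mol too large. Stated from one member to the other, the barrier in electronic energy above the separated molecules at ωB97M-V/def2-TZVP//B3LYP-D3(BJ)/def2-SVP in the gas phase of the ethyl member lies 1.9 kcal/mol below that of the hydrogen member.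

Now we look at the two transition states, bond by bond. The bond orders are of Wiberg's kind, in the IAO basis and the charges are IAO charges, at B3LYP-D3(BJ)/def2-SVP. Our eyes go to C4-C8 and the two alkene carbons: the two members are about the same in the C4-C8 distance, the charge on C8 and the charge on C6, all at the transition state. The other new bond sits at the opposite end of the ylide. C3-C6 at the transition state of the hydrogen member, 2.40 Å, is shorter than that bond at the transition state of the ethyl member, 2.46 Å.

Next we set the two new bonds of each member against each other. Inside the hydrogen member, C4-C8 at the transition state of the hydrogen member, 2.42 Å, and C3-C6, 2.40 Å, are about the same, and C3-C6 and C4-C8 are about equally far along at the transition state of the hydrogen member. Inside the ethyl member, C4-C8 at the transition state of the ethyl member, 2.44 Å, and C3-C6, 2.46 Å, are about the same, and C3-C6 and C4-C8 are about equally far along at the transition state of the ethyl member. Where on the path do these saddle points stand? The transition state is early in both members.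

Now the charges, beginning at the carbon that carries the varied group: the charge on C4 at the transition state of the ethyl member, 0.03 e, is more positive than that at the transition state of the hydrogen member, -0.13 e. At the methylene end of the ylide, the charge on C3 at the transition state of the ethyl member, -0.24 e, is more negative than that at the transition state of the hydrogen member, -0.21 e.

Where does the step end? The reaction energy in electronic energy between the separate, relaxed molecules of the two sides at ωB97M-V/def2-TZVP//B3LYP-D3(BJ)/def2-SVP in the gas phase for the ethyl member, -78.3 kcal/mol, is lower than that for the hydrogen member, -76.2 kcal/mol. One more pair of barriers goes on the board: the barrier in electronic energy above the separated molecules at B3LYP-D3(BJ)/def2-SVP in the gas phase for the ethyl member, 0.4 kcal/mol, is lower than that for the hydrogen member, 2.4 kcal/mol.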